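`CC[CH:6]=[N+:3]=[N-:4].c1cc(C[C:7]#[CH:1])co1`

The diazo carbon C6 of `CC[CH:6]=[N+:3]=[N-:4]` carries an ethyl group and one hydrogen, with N3 bonded to it and N4 at the end of the diazo unit; N3 bears the formal positive charge and N4 the formal negative one. The partner `c1cc(C[C:7]#[CH:1])co1` is a terminal alkyne: C1 carries one hydrogen, and C7 carries a methylene group that links it to a furan ring. The product side is the single molecule `CC[C@H:6]1[N:3]=[N:4][C:7](Cc2ccoc2)=[CH:1]1`. As drawn, from left to right, this step is a 1,3-dipolar cycloaddition of a diazo compound to an alkyne. The product contains a ring of five atoms, C6, N3, N4, C7 and C1, with two neighbouring nitrogens. Two bonds are new: C6-C1 joins the ethyl-bearing carbon to the alkyne terminus, and N4-C7 joins the end nitrogen to the alkyne carbon that bears the methylene group. C6-N3 drops to a single bond, and C1-C7, a triple bond in the alkyne, is a double bond in the product. The product carries neither formal charge. C6 has four different substituents, ethyl, hydrogen, N3 and C1, and is a stereocentre, drawn with one configuration; C7 carries N4, C1 and the methylene group. Both levels are run on one set of geometries, from B3LYP-D3(BJ)/def2-SVP; all energies are electronic energies in the gas phase; a reaction energy is the difference between the separate, relaxed molecules of the two sides. At B3LYP-D3(BJ)/def2-SVP this step's reaction energy is -58.8 kcal/mol; at B3LYP-D3(BJ)/def2-TZVP it is -53.5 kcal/mol: a shift of +5.3 kcal/mol. For this class (479 counted steps), shifts run from +4.5 kcal/mol to +7.5 kcal/mol in eight cases of ten, with a median of +5.4 kcal/mol; this step is among those counted and lies inside that span. On a further step of the class, the reaction energy at B3LYP-D3(BJ)/def2-TZVP is estimated as the one at B3LYP-D3(BJ)/def2-SVP plus 5.4 kcal/mol, usually to within 2.1 kcal/mol, that span's farthest reach from its median; such a margin covers the move from one level to the other and says nothing of the error left at the second. Applied to this step, the rule turns -58.8 kcal/mol into -53.4 kcal/mol (plus 5.4 kcal/mol); the value computed at B3LYP-D3(BJ)/def2-TZVP is -53.5 kcal/mol; 0.1 kcal/mol apart, inside the margin.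

How often such an estimate holds was counted on some computed cases of the class; for further cases it may hold less often.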